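In `CCOc1cc[n:3]cc1` the reacting atom N3 is the nitrogen of a six-membered ring: it bears no substituent, a ring carbon stands on each side of it, and an ethoxy group stands on the ring carbon opposite. In `C/C=C/[CH2:5][Br:7]` the reacting carbon C5 is a methylene group that bears Br7 on one side and, on the other, a carbon of the carbon-carbon double bond, whose other end carries a methyl group. The step as drawn joins these two partners: `CCOc1cc[n:3]cc1.C/C=C/[CH2:5][Br:7]>>C/C=C/[CH2:5][n+:3]1ccc(OCC)cc1.[Br-:7]`. N3-C5 forms and C5-Br7 breaks, the ring nitrogen ends with a formal positive charge, and bromine leaves as bromide.

As drawn, from left to right, this step is a Menshutkin-type alkylation of an azine at nitrogen by an alkyl halide.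

How high is the barrier of this step? To which kind of energy, which level and which medium does a quoted height belong, and how far does the number move when one of these is changed?

Energies are given in electronic energy at ωB97M-V/def2-TZVP//B3LYP-D3(BJ)/ma-def2-SVP (with p functions on hydrogen) in a conductor-like polarizable continuum model of acetonitrile, unless something else is named, and a barrier is counted from the separated molecules; the geometries were optimised in that medium too. On that footing, the step has a 12.7 kcal/mol barrier in electronic energy above the separated molecules at ωB97M-V/def2-TZVP//B3LYP-D3(BJ)/ma-def2-SVP (with p functions on hydrogen) in a conductor-like polarizable continuum model of acetonitrile.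

Zero-point energy is the vibrational energy that a molecule keeps even in its lowest vibrational state. With this term included, the step has a 12.8 kcal/mol barrier in electronic energy with zero-point energy above the separated molecules at ωB97M-V/def2-TZVP//B3LYP-D3(BJ)/ma-def2-SVP (with p functions on hydrogen) in a conductor-like polarizable continuum model of acetonitrile. Going from electronic energy to electronic energy with zero-point energy at B3LYP-D3(BJ)/ma-def2-SVP (with p functions on hydrogen) in a conductor-like polarizable continuum model of acetonitrile moves the barrier, counted from the separated molecules, by 0.1 kcal/mol, which counts as about the same.

Enthalpy is the next kind of energy to place. Here the step has a 13.2 kcal/mol barrier in enthalpy above the separated molecules at ωB97M-V/def2-TZVP//B3LYP-D3(BJ)/ma-def2-SVP (with p functions on hydrogen) in a conductor-like polarizable continuum model of acetonitrile. Going from electronic energy to enthalpy at B3LYP-D3(BJ)/ma-def2-SVP (with p functions on hydrogen) in a conductor-like polarizable continuum model of acetonitrile moves the barrier, counted from the separated molecules, by 0.5 kcal/mol, which counts as about the same.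

Free energy brings choices of its own, in the treatment of the low modes and in the standard state. Taken harmonically, the step shows a 22.9 kcal/mol barrier in free energy (harmonic, 1 atm) above the separated molecules at ωB97M-V/def2-TZVP//B3LYP-D3(BJ)/ma-def2-SVP (with p functions on hydrogen) in a conductor-like polarizable continuum model of acetonitrile. Going from electronic energy to free energy (harmonic, 1 atm) at B3LYP-D3(BJ)/ma-def2-SVP (with p functions on hydrogen) in a conductor-like polarizable continuum model of acetonitrile raises the barrier, counted from the separated molecules, by 10.2 kcal/mol. With the low modes treated after Grimme, the step shows a 25.1 kcal/mol barrier in free energy (low modes after Grimme, 1 atm) above the separated molecules at ωB97M-V/def2-TZVP//B3LYP-D3(BJ)/ma-def2-SVP (with p functions on hydrogen) in a conductor-like polarizable continuum model of acetonitrile. Going from electronic energy to free energy (low modes after Grimme, 1 atm) at B3LYP-D3(BJ)/ma-def2-SVP (with p functions on hydrogen) in a conductor-like polarizable continuum model of acetonitrile raises the barrier, counted from the separated molecules, by 12.4 kcal/mol. The standard state is the remaining choice. The harmonic treatment then gives a 21.0 kcal/mol barrier in free energy (harmonic, 1 M) above the separated molecules at ωB97M-V/def2-TZVP//B3LYP-D3(BJ)/ma-def2-SVP (with p functions on hydrogen) in a conductor-like polarizable continuum model of acetonitrile, and the Grimme treatment gives a 23.2 kcal/mol barrier in free energy (low modes after Grimme, 1 M) above the separated molecules at ωB97M-V/def2-TZVP//B3LYP-D3(BJ)/ma-def2-SVP (with p functions on hydrogen) in a conductor-like polarizable continuum model of acetonitrile.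

What happens to the electronic barrier when the geometries stay untouched and only the level of the energy is changed? With the saddle point and the minima on both sides kept as optimised at B3LYP-D3(BJ)/ma-def2-SVP (with p functions on hydrogen), the barrier in electronic energy above the separated molecules in a conductor-like polarizable continuum model of acetonitrile comes to 5.6 kcal/mol at B3LYP-D3(BJ)/ma-def2-SVP (with p functions on hydrogen), 6.7 kcal/mol at B3LYP-D3(BJ)/def2-TZVP, 13.4 kcal/mol at M06-2X/def2-TZVP, 12.3 kcal/mol at ωB97X-D/def2-TZVP and 12.7 kcal/mol at ωB97M-V/def2-TZVP.

The medium is the last setting to vary, again on unchanged geometries, and the calculation covers three media. Going from the gas phase to a conductor-like polarizable continuum model of dichloromethane at B3LYP-D3(BJ)/ma-def2-SVP (with p functions on hydrogen), both on the geometries optimised in a conductor-like polarizable continuum model of acetonitrile, in electronic energy, lowers the barrier, counted from the separated molecules, by 5.4 kcal/mol. In the second medium, going from the gas phase to a conductor-like polarizable continuum model of acetonitrile at B3LYP-D3(BJ)/ma-def2-SVP (with p functions on hydrogen), both on the geometries optimised in a conductor-like polarizable continuum model of acetonitrile, in electronic energy, lowers the barrier, counted from the separated molecules, by 6.2 kcal/mol. In the third medium, going from the gas phase to a conductor-like polarizable continuum model of water at B3LYP-D3(BJ)/ma-def2-SVP (with p functions on hydrogen), both on the geometries optimised in a conductor-like polarizable continuum model of acetonitrile, in electronic energy, lowers the barrier, counted from the separated molecules, by 6.3 kcal/mol.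

Where does the step lead once the saddle point is passed? The path shows a -27.5 kcal/mol reaction energy in electronic energy between the minima at the two ends of the path at B3LYP-D3(BJ)/ma-def2-SVP (with p functions on hydrogen) in a conductor-like polarizable continuum model of acetonitrile. The step closes with a -24.1 kcal/mol reaction energy in electronic energy between the minima at the two ends of the path at ωB97M-V/def2-TZVP//B3LYP-D3(BJ)/ma-def2-SVP (with p functions on hydrogen) in a conductor-like polarizable continuum model of acetonitrile.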